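Two bonds have to be made in `O=[C:2]=[C:7](Cl)Cl.CC[C:6]#[C:8]C(C)=O>>CC[C:6]1=[C:8](C(C)=O)[C:7](Cl)(Cl)[C:2]1=O`: C7-C8 and C2-C6. Nothing is drawn as broken outright. C7-C2 drops to a single bond, and C6-C8, drawn triple on the left, stands double on the right. C7 carries both chlorines, C2 keeps its oxygen, C8 bears the acetyl group and C6 the ethyl group. The product is drawn with a four-membered ring. The step drawn here, read from left to right, is a [2+2] cycloaddition of a ketene with an alkyne to a cyclobutenone.

What has to be known before anyone quotes a barrier for this step? Which kind of energy is meant, and counted from which zero? Does the height of this one saddle point stay put when either choice is changed?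

A number needs its convention: here the level is ωB97M-V/def2-TZVP//B3LYP-D3(BJ)/def2-SVP in the gas phase, energies are told in electronic energy and a barrier is measured from the separated molecules, save where something else is named. The saddle point then carries a barrier of 16.0 kcal/mol above the separated molecules, in electronic energy at ωB97M-V/def2-TZVP//B3LYP-D3(BJ)/def2-SVP in the gas phase.

Zero-point energy is the vibrational energy that a molecule keeps even in its lowest vibrational state. With that term included, the step has a barrier of 16.2 kcal/mol above the separated molecules, in electronic energy with zero-point energy at ωB97M-V/def2-TZVP//B3LYP-D3(BJ)/def2-SVP in the gas phase. What does the enthalpy say? The count in that kind of energy comes to a barrier of 15.8 kcal/mol above the separated molecules, in enthalpy at ωB97M-V/def2-TZVP//B3LYP-D3(BJ)/def2-SVP in the gas phase.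

Free energy comes next, and it brings two further choices. The harmonic treatment assigns the step a barrier of 29.3 kcal/mol above the separated molecules, in free energy (harmonic, 1 atm) at ωB97M-V/def2-TZVP//B3LYP-D3(BJ)/def2-SVP in the gas phase. How much hangs on the low modes? Treated after Grimme, they yield a barrier of 30.0 kcal/mol above the separated molecules, in free energy (low modes after Grimme, 1 atm) at ωB97M-V/def2-TZVP//B3LYP-D3(BJ)/def2-SVP in the gas phase. And what of the standard state? The harmonic free energy at the other standard state comes to a barrier of 27.4 kcal/mol above the separated molecules, in free energy (harmonic, 1 M) at ωB97M-V/def2-TZVP//B3LYP-D3(BJ)/def2-SVP in the gas phase. Its counterpart with the Grimme treatment comes to a barrier of 28.1 kcal/mol above the separated molecules, in free energy (low modes after Grimme, 1 M) at ωB97M-V/def2-TZVP//B3LYP-D3(BJ)/def2-SVP in the gas phase.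

All of these count from the separated molecules. Two partners that meet can also form a complex, and the sceptic asks what the count looks like from there. Starting at that complex, the saddle point has a barrier of 20.1 kcal/mol above the complex of the two partners, in electronic energy at ωB97M-V/def2-TZVP//B3LYP-D3(BJ)/def2-SVP in the gas phase. In free energy, the same zero gives a barrier of 22.2 kcal/mol above the complex of the two partners, in free energy (harmonic, 1 M) at ωB97M-V/def2-TZVP//B3LYP-D3(BJ)/def2-SVP in the gas phase. How far apart do the two zeros lie? Counted from the complex of the two partners the barrier in electronic energy at B3LYP-D3(BJ)/def2-SVP in the gas phase is 7.1 kcal/mol higher than counted from the separated molecules. The depth of the complex is no sharp number here: in a double-zeta basis close partners borrow each other's basis functions, and that lowers both the complex and the transition state by a few kcal/mol against the separated molecules.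

Where does the step lead? The step ends with a reaction energy that comes to -53.0 kcal/mol between the minima at the two ends of the path, in electronic energy at ωB97M-V/def2-TZVP//B3LYP-D3(BJ)/def2-SVP in the gas phase. The calculation also returns a reaction energy that comes to -53.5 kcal/mol between the minima at the two ends of the path, in electronic energy at B3LYP-D3(BJ)/def2-SVP in the gas phase.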